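`O=[C:7]1[CH2:9][C@:8](c2ccccc2)(c2ccncc2)[O:2]1`

The bonds to follow are C9-C7, C8-O2, C9-C8 and O2-C7, all four in `O=[C:7]1[CH2:9][C@:8](c2ccccc2)(c2ccncc2)[O:2]1>>O=[C:7]=[O:2].c1ccc([C:8](c2ccncc2)=[CH2:9])cc1`. The step drawn here, read from left to right, is a loss of carbon dioxide from a beta-lactone ([2+2] cycloreversion to an alkene).

Notes on the structures. The reactant is `O=[C:7]1[CH2:9][C@:8](c2ccccc2)(c2ccncc2)[O:2]1`, and its four-membered ring runs C7, C9, C8, O2 and back to C7. The products are carbon dioxide, `O=C=O`, and the alkene `C=C(c1ccccc1)c1ccncc1`.

Atom by atom. C7 is the carbonyl carbon of the lactone: it has a double bond to an exocyclic oxygen, a single bond to the ring oxygen O2 and a single bond to C9. It carries no hydrogen. C9 is a methylene carbon between C7 and C8, with two hydrogens and no other substituent. O2 links C7 to C8. C8 is a quaternary carbon: it holds O2, C9, a phenyl group and a pyridine ring, which is joined through the carbon para to the ring nitrogen. With four different groups on it, C8 is a stereocentre as drawn.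

Now the changes. C9-C7 breaks. C8-O2 breaks. Those are the two bonds that break in this step, and no pair of atoms that starts apart ends up bonded. C9-C8 rises to a double bond, and this is the alkene of the product, with C9 as its methylene end. O2-C7 rises to a double bond, so C7 finishes with two double bonds to oxygen: one to O2, and the one to the exocyclic oxygen that it had from the start.

What stays where: one molecule goes in and two come out. C7, O2 and the exocyclic oxygen leave as carbon dioxide. C8 and C9 stay in the alkene, and C8 keeps the phenyl group and the pyridine ring, so both aryl groups end up on one alkene carbon, while C9 keeps its two hydrogens. With a double bond at C8, the stereocentre of the reactant is gone. Neither aryl group carries a label, and none of their bonds is among those that change. No atom in the drawn reaction has a formal charge.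

At B3LYP-D3(BJ)/def2-SVP in the gas phase: electronic energies, counted from the minimum at the reactant end of the path; a bond's progress is the share made of its change in Wiberg bond order between the path's two ends. 28.9 kcal/mol up to the saddle point, -17.4 kcal/mol from end to end of the path. The saddle point has C9-C7 at 1.68 Å (bond order 0.68) and C8-O2 at 2.29 Å (bond order 0.14). The 142 steps of its class, computed alike, have a median of 59% for how far the two breaking bonds have come at the saddle point, and eight of ten lie between 57% and 60%; here it is 56% on the mean: this step lies at the lower edge of that span, within a point of its end. Cut in two at their median reaction energy, -14.7 kcal/mol, these steps stand so: the more downhill half has its saddle points at a median of 59%, the other half at 59%: within a point of each other: in this class the two halves do not part; this step is of the more downhill half. Over 87 classes computed alike the classes' saddle points lie at a median of 27% in the most downhill third of the classes, by their median reaction energies (-107.9 kcal/mol to -31.5 kcal/mol), of 39% in the middle third and of 51% in the third at the uphill end (-9.5 kcal/mol to +39.7 kcal/mol); this step's class, at -14.7 kcal/mol, stands in the middle third; for related steps textbooks know this direction, the more downhill the earlier the saddle point, as the Hammond postulate. In 0 of every 100 steps of this step's class the bond that stands in C9-C7's place is further along at the saddle point than the one in C8-O2's, in 98 the other way round; in 2 the two are level or no call can be made; in this step C8-O2 is the further along. Within 2 points of the median of this step's class: there lie eight of ten or more of its steps, and so much a next step of the class has to allow for. On the same geometries the more reliable ωB97M-V/def2-TZVP gives this step a barrier of 36.4 kcal/mol.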